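How high is the barrier for `C=[C:7](N)[C:5](=O)[N:2]=[C:8](C)[CH3:9]>>C[C:8]([N:2]=[C:5]=O)=[CH2:9].C=[CH:7]N`, and what does its transition state look like?

At first sight the forecaster thought of a retro-ene fragmentation, with a ring of six atoms at the saddle point. Before we follow that thought, let us read the drawing together. C9 is a methyl carbon on C8, and H9 is one of its hydrogens. C8 is doubly bonded to N2, N2 is bonded to the carbonyl carbon C5, and C5 is joined to C7, which carries the amino group and a terminal methylene. Across the arrow, C7-H9 forms, C9-H9 breaks, and C5-C7 breaks as well. C9-C8 gains double-bond character, C8-N2 drops to a single bond, and C5-N2 rises to a double bond. The fragments are `C=C(C)N=C=O` and `C=CN`.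

Now back to the forecaster, and to the height of the barrier. The forecaster reasoned that the step would release a stable heterocumulene. It expected this to bring the barrier somewhat below those of simple hydrocarbon retro-ene steps. It argued that the amino group on C7 would poorly stabilise negative charge building there, and it expected that to raise the barrier somewhat. The forecaster thought that the hydrogen delivery from C9 would offset this.

The geometry came next in its reasoning. The forecaster assumed that the hydrogen would stand near the midpoint of its transfer at the saddle point. That should leave the new bond to C7 clearly longer than a finished one. It expected the breaking C5-C7 to be clearly stretched as well. The forecaster judged bond breaking and bond making to be near their midpoints; it concluded that the transition state would be central.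

Now let us open the calculation and take one question at a time. The path runs in one stage, and the saddle point carries a single imaginary frequency of 1245i cm-1. Start with the hydrogen's new partner. The optimised structure has C7-H9 at 1.32 Å at the transition state, on the way to C7-H9 at 1.10 Å at the product end of the path. The blind forecast of 1.45 Å for C7-H9 at the transition state is 0.13 Å longer than the calculated value. Look next at the carbon that gives the hydrogen away, where the path starts from C9-H9 at 1.10 Å at the reactant end of the path and arrives at C9-H9 at 1.52 Å at the transition state. C7-H9 at the transition state, 1.32 Å, is shorter than C9-H9, 1.52 Å. The carbon-carbon bond that snaps begins with C5-C7 at 1.50 Å at the reactant end of the path and stands at C5-C7 at 1.90 Å at the transition state. The forecast of 2.15 Å for C5-C7 is 0.25 Å longer than the calculated value.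

You may also ask which atoms carry the motion across the saddle point. C7-H9 makes up 51% of the stretching of the three forming and breaking bonds in the imaginary mode, C9-H9 makes up 47% of the stretching of the three forming and breaking bonds in the imaginary mode, and C5-C7 makes up 2% of the stretching of the three forming and breaking bonds in the imaginary mode.

To see how far the bonds have come, we need one definition: by bond order is meant the Wiberg bond order in the IAO basis, by charge the IAO charge, at B3LYP-D3(BJ)/def2-SVP. The saddle point has a C7-H9 bond order of 0.51 at the transition state and a C9-H9 bond order of 0.34, beside a C5-C7 bond order of 0.49. The bond order of C5-C7 at the transition state, 0.49, is larger than that of C9-H9, 0.34. Around the rest of the ring we find a C9-C8 bond order of 1.39 at the transition state, a C8-N2 bond order of 1.39 and a C5-N2 bond order of 1.47. Set against the two ends of the path, C7-H9 has covered 54% of the way to its product bond order, C9-H9 has covered 64% of the way to its product bond order, and C5-C7 has covered 50% of the way to its product bond order. The three forming and breaking bonds have made 56% of their change in bond order on average. The blind forecast that the transition state would be central holds: the transition state is central.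

That leaves your question about the height, and energies need a convention: barriers are counted from the minimum at the reactant end of the path; unless something else is named they are given in electronic energy, in the gas phase, at ωB97M-V/def2-TZVP//B3LYP-D3(BJ)/def2-SVP. For the step as a whole the calculation has a reaction energy in electronic energy between the minima at the two ends of the path at ωB97M-V/def2-TZVP//B3LYP-D3(BJ)/def2-SVP in the gas phase that comes to 15.3 kcal/mol. And the climb itself? On the geometries optimised at B3LYP-D3(BJ)/def2-SVP, the saddle point's and those of the minima on both sides, the barrier in electronic energy above the minimum at the reactant end of the path in the gas phase comes to 61.3 kcal/mol at B3LYP-D3(BJ)/def2-SVP, 66.2 kcal/mol at M06-2X/def2-TZVP and 67.5 kcal/mol at ωB97M-V/def2-TZVP. The blind forecast of 38.0 kcal/mol for the barrier in electronic energy above the minimum at the reactant end of the path at ωB97M-V/def2-TZVP//B3LYP-D3(BJ)/def2-SVP in the gas phase lies 29.5 kcal/mol under the calculated value.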